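`C[C@]1(C=O)C[C@:4]2(C)[N:8]=[CH:9][C@H:3]1[N:7]=[N:5]2>>C[C@]1(C=O)C[C:4](C)=[N:8][CH:9]=[CH:3]1.[N:7]#[N:5]`

`CC[C@@]1(C)C[C@:4]2(C)[N:8]=[CH:9][C@H:3]1[N:7]=[N:5]2>>CC[C@@]1(C)C[C:4](C)=[N:8][CH:9]=[CH:3]1.[N:7]#[N:5]`

One class holds both reactions shown: taken from left to right as drawn, either one is a retro-Diels-Alder loss of dinitrogen from the bridged adduct of an azine and an alkene or allene.

One group separates the two structures: the formyl member carries a formyl group on the ring carbon where the ethyl member carries an ethyl group. On the left-hand side of each reaction stands one bridged bicyclic molecule. Its bridgeheads are C4 and C3, and three two-atom bridges join them: N5-N7, with N5 on C4 and N7 on C3; C9-N8, with N8 on C4 and C9 on C3; and a methylene group on C4 bonded to a quaternary carbon on C3. On the right-hand side of each reaction stand two molecules: dinitrogen, made up of N5 and N7, and a six-membered ring that holds N8. In both reactions C4-N5 and N7-C3 break. N5-N7 is a double bond on the left-hand side and a triple bond on the right-hand side. C4-N8 rises to a double bond, C3-C9 rises to a double bond, and C9-N8 drops to a single bond. The changed group stands on the quaternary carbon, which also bears a methyl group. On each side that carbon is bonded to C3, and the methylene group links it to C4; the group is attached one atom away from C3.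

The same structures, those optimised at B3LYP-D3(BJ)/def2-SVP, are used at both levels; two reaction energies within 1.0 kcal/mol of each other are too close to call; otherwise the more negative one is named as the lower; one definition serves both members: right-hand side less left-hand side, taken between the separate, relaxed molecules of the two sides; only the level changes; the reaction energies stay electronic and in the gas phase.

At M06-2X/def2-TZVP the formyl member shows a reaction energy of -39.5 kcal/mol, the ethyl member one of -37.8 kcal/mol, so that the formyl member lies 1.7 kcal/mol lower.

For the reaction energy at ωB97M-V/def2-TZVP the calculation returns -37.2 kcal/mol for the formyl member and -35.4 kcal/mol for the ethyl member, so that the formyl member lies 1.8 kcal/mol lower.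

Run the ethyl member's reaction forwards and the formyl member's backwards, on paper: the energy of that exchange is the ethyl member's reaction energy less the formyl member's.

Between M06-2X/def2-TZVP and ωB97M-V/def2-TZVP the shifts in reaction energy are +2.3 kcal/mol for the formyl member, +2.4 kcal/mol for the ethyl member; with its sign, the difference is +1.7 kcal/mol before and +1.8 kcal/mol after the change, 0.1 kcal/mol apart.

For this class the count runs over 416 pairs, which draw on 385 reactions: the median shift of a reaction energy is 2.0 kcal/mol in size, the median change of a difference 0.2 kcal/mol; eight in ten differences change by 0.3 kcal/mol or less; a lower member is named at M06-2X/def2-TZVP in 201 pairs; at ωB97M-V/def2-TZVP that member stays lower in 183, gives way in none, and the call is too close in 18; the pairs counted for the class include this pair.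

In the case of one more pair from this class, the difference at M06-2X/def2-TZVP serves as the estimate at ωB97M-V/def2-TZVP, to within 0.3 kcal/mol eight times out of ten; in 183 of the 201 ranked pairs the lower member stays the same; single reaction energies are shifted at least twice as much, 2.0 kcal/mol against 0.2 kcal/mol in the median; agreement between the two settings is counted; the accuracy of either level is a separate matter.

The rule, applied to this pair, misses by 0.1 kcal/mol, within the 0.3 kcal/mol allowed; and the formyl member keeps the lower reaction energy from M06-2X/def2-TZVP to ωB97M-V/def2-TZVP.

How often such an estimate holds was counted on some computed cases of the class; for further cases it may hold less often.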